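The forecaster saw the drawn structures, the bonds that change, the level, the medium and what was asked. It saw no number of the calculation. Partner A is `O=[C:6](O)[OH:5]`, which bears O5 and C6, and partner B is `C/[CH:1]=[CH:4]\O`, which bears C1 and C4. In partner A, O5 is a hydroxyl oxygen on C6, and C6 also carries a second hydroxyl group and a carbonyl oxygen. In partner B, C1 carries the methyl group, C4 carries a hydroxyl group, and the two share the carbon-carbon double bond. Two bonds form, C1-C6 and C4-O5, and one breaks, C6-O5, while C4-C1 drops to a single bond. The reacting atoms C1, C4, O5 and C6 form a ring of four atoms at the transition state. In the product, C6 stands in a carboxylic acid group and C4 carries two hydroxyl groups.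

The forecaster reasoned that the hydroxyl group on C4 would push electron density toward C1. It reasoned that C1 would then attack C6, and it pictured O5 being pushed off C6 and caught by C4. The forecaster argued that such a four-center transfer should be costly, because the orbitals would align poorly in a small ring and the carbon-oxygen bond being broken would be strong. It judged that the push and pull of the substituents would ease that cost somewhat, and that the barrier would still reflect it. The forecaster expected C4-O5 to be the longer of the two forming bonds at the saddle point, since oxygen transfer should trail the carbon attack. It reasoned that the new bonds should outweigh the lost ones, so that the step should be exothermic, and it concluded that the transition state should sit midway along the path.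

Now to the calculation, and to the climb itself. Energies are given in electronic energy at ωB97M-V/def2-TZVP//B3LYP-D3(BJ)/def2-SVP in the gas phase, unless something else is named, and a barrier is counted from the complex of the two partners. Take the frontier orbitals of the two partners next. The gap from the HOMO of partner B to the LUMO of partner A at B3LYP-D3(BJ)/def2-SVP, 6.7 eV, is smaller than the gap from the HOMO of partner A to the LUMO of partner B at B3LYP-D3(BJ)/def2-SVP, 9.3 eV. Then comes the price of bending the two partners into the ring. The 53.3 kcal/mol of electronic energy to distort partner A, the 19.8 kcal/mol of electronic energy to distort partner B and the electronic interaction energy of -22.4 kcal/mol between them add up to the barrier of 50.7 kcal/mol in electronic energy above the separated molecules at B3LYP-D3(BJ)/def2-SVP in the gas phase. The climb that this step has to make comes out at a barrier of 62.5 kcal/mol in electronic energy above the complex of the two partners at ωB97M-V/def2-TZVP//B3LYP-D3(BJ)/def2-SVP in the gas phase. The blind forecast of 38.0 kcal/mol for the barrier in electronic energy above the complex of the two partners at ωB97M-V/def2-TZVP//B3LYP-D3(BJ)/def2-SVP in the gas phase was 24.5 kcal/mol too low.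

Now the ring of four atoms at the saddle point, starting with the new carbon-carbon bond. The optimised structure has a C1-C6 distance of 1.74 Å at the transition state. The forecast of 2.10 Å for C1-C6 was 0.36 Å too long. The path ends with a C1-C6 distance of 1.52 Å at the product end of the path. The new carbon-oxygen bond comes next. The saddle point has a C4-O5 distance of 2.08 Å at the transition state. The forecast of 2.20 Å for C4-O5 was 0.12 Å too long, which counts as a hit. The finished bond stands at a C4-O5 distance of 1.40 Å at the product end of the path. The third bond, the one that breaks, runs from a C6-O5 distance of 1.33 Å at the reactant end of the path to a C6-O5 distance of 1.62 Å at the transition state.

One more yardstick is needed for the last question. By bond order is meant the Wiberg bond order in the IAO basis, by charge the IAO charge, at B3LYP-D3(BJ)/def2-SVP. The new carbon-carbon bond carries a bond order of 0.63 for C1-C6 at the transition state, and C1-C6 has covered 66% of the way to its product bond order. The new carbon-oxygen bond carries a bond order of 0.27 for C4-O5, and C4-O5 has covered 27% of the way to its product bond order. The bond that breaks carries a bond order of 0.62 for C6-O5, and C6-O5 has covered 45% of the way to its product bond order. The three forming and breaking bonds have made 46% of their change in bond order on average. Along the path the bonds change in one stage. The blind forecast that the transition state would be central holds: the saddle point is central.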